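`C/C(C(F)F)=[C:7]1/[CH2:8][C:2](=O)[O:6]1`

If C8-C2 and O6-C7 are the bonds that have to break in `C/C(C(F)F)=[C:7]1/[CH2:8][C:2](=O)[O:6]1>>CC(C(F)F)=[C:7]=[CH2:8].O=[C:2]=[O:6]`, what stands on each side of this step, and what does it come to in energy?

As drawn, from left to right, this step is a loss of carbon dioxide from a 4-alkylidene beta-lactone to an allene.

Take the left side. It is one molecule, built on a four-membered ring of O6, C2, C8 and C7. C2 is the carbonyl carbon of the ring, with its doubly bonded oxygen outside the ring. O6 is the ring oxygen, singly bonded to C2 and to C7. C8 is a methylene carbon. C7 carries an exocyclic double bond to a carbon that bears a methyl group and a difluoromethyl group.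

The right side holds two molecules. One is carbon dioxide, made of C2, O6 and the former carbonyl oxygen. The other is the allene, with C8 as its methylene end and C7 as its middle carbon.

The two bonds that break lie on opposite edges of the ring, and they divide it into a C2-O6 unit and a C8-C7 unit. No two atoms that are unbonded on the left become bonded on the right. The new bonds on the product side are second bonds between neighbours: C8-C7 rises to a double bond, and C2-O6 rises to a double bond. C2 ends up bonded to oxygen alone, and C7 to carbon alone.

In this class one molecule becomes two; energies, geometries and harmonic frequencies alike come from B3LYP-D3(BJ)/def2-SVP, gas phase; the two reaction energies told here are taken between the separate, relaxed molecules of the two sides, as the product side's energy less the reactant side's; each species counts as an ideal gas at 1 atm, 298.15 K.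

For this step the calculation gives a reaction energy of 1.1 kcal/mol in electronic energy and of -12.8 kcal/mol in free energy: its correction is -13.9 kcal/mol.

-11.9 kcal/mol is the entropy term by itself: splitting one molecule into two trades vibration for translation and rotation; beside the entropy term stands -2.0 kcal/mol of zero-point energy and thermal enthalpy.

Over 8,144 computed steps of every class in which one molecule becomes two (up to 24 non-hydrogen atoms), the median of the corrections is -15.1 kcal/mol and four in five fall between -17.1 kcal/mol and -13.3 kcal/mol; for a similar step of a class not counted here: take 15.1 kcal/mol off its electronic reaction energy; margin 2.0 kcal/mol. That margin comes from the steps counted, most of which lose a small molecule, and does not hold for every class: many steps that split a molecule take off about 18 kcal/mol.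

Counting this class alone, 60 steps give a median correction of -14.1 kcal/mol, four in five between -14.3 kcal/mol and -13.6 kcal/mol; this step lies inside that range.

With the class known, take 14.1 kcal/mol off a further step's electronic reaction energy to get the one in free energy, with a margin of 0.5 kcal/mol, that range's farthest reach from its median; a margin here is on the correction alone, not on the reaction energy's own accuracy.

On this step, by the count of molecules alone, 1.1 kcal/mol less 15.1 kcal/mol gives -14.0 kcal/mol, 1.2 kcal/mol from the computed -12.8 kcal/mol: inside the count's margin of 2.0 kcal/mol.

The class's rule, worked likewise: 1.1 kcal/mol less 14.1 kcal/mol gives -13.0 kcal/mol, 0.2 kcal/mol from the computed -12.8 kcal/mol, inside the class's margin of 0.5 kcal/mol; of the two the class's rule lands nearer.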